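A: The forecaster reasoned backwards on seeing the structures. Run in reverse, it thought, the step would be a carbene pushing itself into a carbon-hydrogen bond of ethanol, a process that should need little activation.

B: Let us fix the atoms before going on. What is drawn?

A: The reactant is `C[O:1][C@@H:8](C)[CH2:9]CO`. C8 carries the methoxy oxygen O1, a methyl group, the hydrogen H8 and the methylene carbon C9, which continues into the chain with the hydroxyl group. The products are `C[O+:1]=[C-:8]C` and `OC[CH3:9]`.

B: So C8-C9 breaks, C8-H8 breaks, and C9-H8 forms. C8, C9 and H8 make a three-membered ring at the saddle point, with O1 outside it.

A: Yes. The forecaster argued that the forward step should be very costly if the reverse one is easy. It expected the oxygen lone pair on O1 and the methyl group to feed the empty orbital at C8, so that the carbene would be more accessible than a bare one. It assumed that the chain on C9 would only look on.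

B: And the barrier?

A: The forecaster pictured the cost of making the stabilised carbene with a further amount on top for the reverse insertion, and it guessed the barrier as the two combined.

B: What about the geometry?

A: The forecaster concluded that such a costly step should have a late transition state. It expected H8 to bridge the two carbons, with the new bond to C9 already fairly short and the old bond to C8 the longer of the two.

B: Good, now the calculated structure. Where does H8 start?

A: The optimised reactant has a C8-H8 distance of 1.11 Å at the reactant end of the path, and beside it a C8-C9 distance of 1.53 Å.

B: And at the saddle point, how close is H8 to its new partner?

A: There the structure shows a C9-H8 distance of 1.49 Å at the transition state. On this distance, the forecast of 1.30 Å for C9-H8 came out 0.19 Å too short.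

B: The old bond to H8, then.

A: The same geometry has a C8-H8 distance of 1.21 Å. The forecast of 1.40 Å for C8-H8 came out 0.19 Å too long.

B: Which leaves the bond between the two carbons.

A: It comes out with a C8-C9 distance of 2.37 Å.

B: Lengths tell only part of it. What do the bond orders say?

A: A definition is needed here: by bond order is meant the Wiberg bond order in the IAO basis, by charge the IAO charge, at B3LYP-D3(BJ)/def2-SVP. With that, the saddle point carries a C9-H8 bond order of 0.28 at the transition state and a C8-H8 bond order of 0.66.

B: And the other two bonds?

A: The carbon pair has a C8-C9 bond order of 0.52, and the link to oxygen has an O1-C8 bond order of 1.21.

B: How far along is each bond on its own scale?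

A: C9-H8 has made 29% of its change in bond order, and C8-H8 has made 29% of its change in bond order. For the third bond, C8-C9 has made 49% of its change in bond order.

B: Is there an overall figure?

A: On average the three forming and breaking bonds stand at 35% of their change in bond order. Concerning the position of the saddle point, the blind forecast that the transition state would be late does not hold: the transition state is early.

B: Does the path show any intermediate halt?

A: The path runs in one stage, and the analysis assigns a synchronicity of 0.82 at the transition state.

B: Do the charges move in the ring?

A: C9 goes from a charge of -0.26 e on C9 at the reactant end of the path to a charge of -0.40 e on C9 at the transition state. H8 goes from a charge of 0.10 e on H8 at the reactant end of the path to a charge of 0.17 e on H8 at the transition state.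

B: Now the energies. What is the convention?

A: It is this: unless something else is named, an energy here is an electronic energy at ωB97M-V/def2-TZVP on geometries from B3LYP-D3(BJ)/def2-SVP in the gas phase, and a barrier is counted from the minimum at the reactant end of the path.

B: What separates the two ends of the path?

A: The calculation finds a reaction energy in electronic energy between the minima at the two ends of the path at ωB97M-V/def2-TZVP//B3LYP-D3(BJ)/def2-SVP in the gas phase that comes to 59.1 kcal/mol.

B: And the height of the saddle point?

A: The climb amounts to a barrier of 89.2 kcal/mol in electronic energy above the minimum at the reactant end of the path at ωB97M-V/def2-TZVP//B3LYP-D3(BJ)/def2-SVP in the gas phase. For this quantity, the blind forecast of 80.0 kcal/mol for the barrier in electronic energy above the minimum at the reactant end of the path at ωB97M-V/def2-TZVP//B3LYP-D3(BJ)/def2-SVP in the gas phase came out 9.2 kcal/mol too low. At this level, counted from the minimum at the product end, the reverse insertion needs more than the little activation that the forecaster expected.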